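The forecaster reasoned from `C1C[N+:5]([O-:7])=[CH:4]C1.C/[CH:8]=[CH:6]/[N+](=O)[O-]>>C[C@H:8]1[O:7][N:5]2CCC[C@H:4]2[C@@H:6]1[N+](=O)[O-]` that the nitro group on C6 would draw electron density out of the carbon-carbon double bond. Before that thought can be weighed, the drawing has to be read. The left-hand molecule is a five-membered ring in which N5 carries O7 and a double bond to C4, with a formal plus on nitrogen and a formal minus on oxygen. The right-hand molecule is an alkene with the nitro group on C6 and a methyl group on C8. C4-C6 and O7-C8 are the two new bonds, and on the right of the arrow a new five-membered ring holds C4, C6, C8, O7 and N5. C4-N5 drops to a single bond, and C6-C8 drops to a single bond.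

As drawn, from left to right, this step is a 1,3-dipolar cycloaddition of a nitrone to an alkene. Partner A is `[O-:7][N+:5]1=[CH:4]CCC1`, which bears C4, N5 and O7, and partner B is `C/[CH:8]=[CH:6]/[N+](=O)[O-]`, which bears C6 and C8.

The forecaster judged partner B to be the electron-poor side and partner A the electron-rich one. It mistook C4 for the most nucleophilic end of partner A, which in a nitrone is the oxygen, O7, and mistook C6 for the most electrophilic carbon of partner B, which is C8, β to the nitro group. On those mistaken premises, the C4-C6 bond should be the one to advance, while the O7-C8 bond should trail it. The forecaster argued that joining two molecules would cost translational and rotational entropy, so the free-energy barrier should stand above the electronic one. The forecaster guessed a figure for that free-energy barrier. The forecaster expected an early transition state, with both new bonds still long and only mild pyramidalization of the reactants. It guessed a figure for each distance and expected the carbon-oxygen bond to be the longer.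

Each of those claims needs its own test, and the plainest comes at the outset: does the calculation hold a saddle point for this step at all? The optimised structure, with the reacting atoms in a ring of five atoms on the exo path, has a single imaginary frequency of 394i cm-1.

A height needs a reference before it can be compared with anything. Unless something else is named, an energy here is a free energy (low modes after Grimme, 1 M) at ωB97M-V/def2-TZVP on geometries from B3LYP-D3(BJ)/def2-SVP in the gas phase, and a barrier is counted from the separated molecules. How much depends on the method chosen for that height? Keeping the structures of the saddle point and of the minima on both sides as B3LYP-D3(BJ)/def2-SVP gave them, the barrier in free energy (low modes after Grimme, 1 M) above the separated molecules in the gas phase is 14.1 kcal/mol at B3LYP-D3(BJ)/def2-SVP, 18.7 kcal/mol at M06-2X/def2-TZVP, 17.2 kcal/mol at PBE0-D3(BJ)/def2-TZVP, 21.0 kcal/mol at ωB97X-D/def2-TZVP and 18.1 kcal/mol at ωB97M-V/def2-TZVP. The blind forecast of 21.0 kcal/mol for the barrier in free energy (low modes after Grimme, 1 M) above the separated molecules at ωB97M-V/def2-TZVP//B3LYP-D3(BJ)/def2-SVP in the gas phase was 2.9 kcal/mol too high.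

What lies at the other end of the step? The whole step comes with a reaction energy of -17.9 kcal/mol in free energy (low modes after Grimme, 1 M) between the separate, relaxed molecules of the two sides at ωB97M-V/def2-TZVP//B3LYP-D3(BJ)/def2-SVP in the gas phase.

A barrier height leaves open what is paid for. What does bending to the saddle-point shape cost each partner? The electronic distortion energy of partner A at B3LYP-D3(BJ)/def2-SVP in the gas phase, 14.7 kcal/mol, and that of partner B, 15.1 kcal/mol, are about the same. And what comes back once the bent partners meet? The calculation has an electronic interaction energy of -29.3 kcal/mol between the two distorted partners at the transition state at B3LYP-D3(BJ)/def2-SVP in the gas phase. Which pairing of frontier orbitals lies open to them? The gap from the HOMO of partner B to the LUMO of partner A at B3LYP-D3(BJ)/def2-SVP, 7.5 eV, is larger than the gap from the HOMO of partner A to the LUMO of partner B at B3LYP-D3(BJ)/def2-SVP, 3.4 eV.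

Now the geometry, one bond at a time. How long is the forming carbon-carbon bond at the saddle point? The structure has a C4-C6 distance of 2.26 Å at the transition state. The forecast of 2.15 Å for C4-C6 was 0.11 Å too short, which counts as a hit. The forming carbon-oxygen bond has to be asked about separately, and there the same structure has an O7-C8 distance of 1.87 Å. The forecast of 2.45 Å for O7-C8 was 0.58 Å too long. For a yardstick, what do the two bonds measure in the finished ring? It has a C4-C6 distance of 1.52 Å at the product end of the path and an O7-C8 distance of 1.41 Å. Which atoms move in the imaginary mode? C4-C6 makes up 48% of the stretching of the two forming bonds in the imaginary mode, and O7-C8 makes up 52% of the stretching of the two forming bonds in the imaginary mode.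

A distance says how long a contact is and leaves open how much bond stands there, so a second measure is needed. The bond orders are of Wiberg's kind, in the IAO basis and the charges are IAO charges, at B3LYP-D3(BJ)/def2-SVP. Has charge crossed from one molecule to the other at that point? Partner A has given up 0.15 e of charge at the transition state, and partner B has taken up 0.15 e of charge at the transition state. How much bond is there in the two forming contacts? The bond order of C4-C6 at the transition state, 0.32, is smaller than that of O7-C8, 0.50. The bonds of the reactants must be read too, and the saddle point has a C4-N5 bond order of 1.39 at the transition state, a C6-C8 bond order of 1.33 and an O7-N5 bond order of 1.15.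

The last question is how much of its change each forming bond has made. C4-C6 stands at 33% of its change in bond order, and O7-C8 stands at 51% of its change in bond order. The forecast that C4-C6 would lead and O7-C8 would trail does not hold. On average the two forming bonds stand at 42% of their change in bond order. The blind forecast that the transition state would be early does not hold: the transition state is central.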